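Bonds to make and break, reading `COc1cccc([C:9]#[CH:7])c1.C[S:4][OH:3]>>COc1cccc(/[CH:9]=[CH:7]/[S@@:4](C)=[O:3])c1`: C9-H3 forms, C7-S4 forms, O3-H3 breaks. As drawn, from left to right, this step is a syn addition of a sulfenic acid to an alkyne over five centres, giving the vinyl sulfoxide.

Reading the drawing: C9 is the alkyne carbon carrying the aryl ring with its methoxy group, C7 is the terminal alkyne carbon, and S4 carries the methyl group and O3. H3 starts on O3 and ends on C9, and S4 ends on C7. C9-C7 is drawn triple on the left and double on the right, and S4-O3 goes from single to double.

Note to self: the saddle point and the minima on both sides were optimised at B3LYP-D3(BJ)/def2-SVP in the gas phase, and every other level here is a single point on those structures. Open questions: how high is the barrier at each level, what reaction energy does each level give, and how far does each barrier sit from the value at the geometry's own level?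

House convention for these notes: what follows is electronic energy at B3LYP-D3(BJ)/def2-SVP in the gas phase, with each barrier counted from the separated molecules, wherever nothing else is named.

Barriers now. The geometry's own level gives a 9.4 kcal/mol barrier at B3LYP-D3(BJ)/def2-SVP in the gas phase, in electronic energy, above the separated molecules. Keep the functional and swap the basis set, and the same geometries give a 9.6 kcal/mol barrier at B3LYP-D3(BJ)/6-31G(d)//B3LYP-D3(BJ)/def2-SVP in the gas phase, in electronic energy, above the separated molecules. The third basis set on the same geometries gives an 11.1 kcal/mol barrier at B3LYP-D3(BJ)/def2-TZVP//B3LYP-D3(BJ)/def2-SVP in the gas phase, in electronic energy, above the separated molecules. Next functional, two basis sets. On those geometries, one basis set gives a 15.2 kcal/mol barrier at B3LYP/6-31G(d)//B3LYP-D3(BJ)/def2-SVP in the gas phase, in electronic energy, above the separated molecules. The other gives a 15.0 kcal/mol barrier at B3LYP/def2-SVP//B3LYP-D3(BJ)/def2-SVP in the gas phase, in electronic energy, above the separated molecules. Last functional, last basis set: the same geometries give a 17.8 kcal/mol barrier at M06-2X/6-311+G(d,p)//B3LYP-D3(BJ)/def2-SVP in the gas phase, in electronic energy, above the separated molecules.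

Reaction energies next, in the same order of levels. The geometry's own level has a reaction energy of -26.4 kcal/mol at B3LYP-D3(BJ)/def2-SVP in the gas phase, in electronic energy, between the separate, relaxed molecules of the two sides. The next entry in my notes is a reaction energy of -31.4 kcal/mol at B3LYP-D3(BJ)/6-31G(d)//B3LYP-D3(BJ)/def2-SVP in the gas phase, in electronic energy, between the separate, relaxed molecules of the two sides. Then comes a reaction energy of -32.8 kcal/mol at B3LYP-D3(BJ)/def2-TZVP//B3LYP-D3(BJ)/def2-SVP in the gas phase, in electronic energy, between the separate, relaxed molecules of the two sides. The next functional brings a reaction energy of -25.7 kcal/mol at B3LYP/6-31G(d)//B3LYP-D3(BJ)/def2-SVP in the gas phase, in electronic energy, between the separate, relaxed molecules of the two sides. Its other basis set brings a reaction energy of -20.7 kcal/mol at B3LYP/def2-SVP//B3LYP-D3(BJ)/def2-SVP in the gas phase, in electronic energy, between the separate, relaxed molecules of the two sides. The last entry is a reaction energy of -20.2 kcal/mol at M06-2X/6-311+G(d,p)//B3LYP-D3(BJ)/def2-SVP in the gas phase, in electronic energy, between the separate, relaxed molecules of the two sides.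

Now the shifts of the barrier, level by level, in that same order. Basis set swap, to start: with B3LYP-D3(BJ)/def2-SVP as the reference, B3LYP-D3(BJ)/6-31G(d)//B3LYP-D3(BJ)/def2-SVP moves the barrier, counted from the separated molecules, by no more than 0.2 kcal/mol, in electronic energy in the gas phase: the two values count as about the same. For the third basis set, with B3LYP-D3(BJ)/def2-SVP as the reference, B3LYP-D3(BJ)/def2-TZVP//B3LYP-D3(BJ)/def2-SVP gives a barrier, counted from the separated molecules, that is 1.7 kcal/mol higher, in electronic energy in the gas phase. On to the next functional, where with B3LYP-D3(BJ)/def2-SVP as the reference, B3LYP/6-31G(d)//B3LYP-D3(BJ)/def2-SVP gives a barrier, counted from the separated molecules, that is 5.8 kcal/mol higher, in electronic energy in the gas phase. Its other basis set: with B3LYP-D3(BJ)/def2-SVP as the reference, B3LYP/def2-SVP//B3LYP-D3(BJ)/def2-SVP gives a barrier, counted from the separated molecules, that is 5.6 kcal/mol higher, in electronic energy in the gas phase. And for the last entry, with B3LYP-D3(BJ)/def2-SVP as the reference, M06-2X/6-311+G(d,p)//B3LYP-D3(BJ)/def2-SVP gives a barrier, counted from the separated molecules, that is 8.4 kcal/mol higher, in electronic energy in the gas phase. Outside that comparison, ωB97M-V/def2-TZVP, which benchmarks usually find more accurate, gives this step a barrier of 14.9 kcal/mol and a reaction energy of -31.2 kcal/mol on the same geometries.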